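`Br[C:9]([CH:7]=[CH2:2])=[CH2:5].Fc1cccc([CH:4]=[O:1])c1`

The bonds to make are C5-C4 and C2-O1, and this is the reaction as drawn: `Br[C:9]([CH:7]=[CH2:2])=[CH2:5].Fc1cccc([CH:4]=[O:1])c1>>Fc1cccc([C@H:4]2[CH2:5][C:9](Br)=[CH:7][CH2:2][O:1]2)c1`. Nothing leaves either partner. The bromine stays on C9 and the fluorine stays on the benzene ring of the aldehyde, so the remaining changes are all among the double bonds. C4-O1 drops to a single bond. C5-C9 drops to a single bond, C7-C2 drops to a single bond, and C9-C7 rises to a double bond. Walk round the product from O1 through C2, C7, C9, C5 and C4 and back to O1, and that is a six-membered ring, with the aryl group on C4 and the bromine on the ring's one double bond. As drawn, from left to right, this step is a hetero-Diels-Alder reaction of a diene with a heterodienophile.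

A synthetic chemist wants two figures from a calculation like this: the barrier and the reaction energy. The saddle point is an endo one, with the reacting atoms in a ring of six atoms. It was optimised at B3LYP-D3(BJ)/def2-SVP, and so were the minima on both sides. The other levels are single points on those geometries. How high is the barrier at the geometry's own level? What do the other levels give? How far apart do the figures lie, and in which direction?

The level is B3LYP-D3(BJ)/def2-SVP in the gas phase, the energies are given in electronic energy and a barrier is counted from the separated molecules, unless something else is named. The starting figure for this step is an 18.3 kcal/mol barrier in electronic energy above the separated molecules at B3LYP-D3(BJ)/def2-SVP in the gas phase. One set of single points gives a 20.2 kcal/mol barrier in electronic energy above the separated molecules at M06-2X/6-31G(d)//B3LYP-D3(BJ)/def2-SVP in the gas phase. The other set gives a 21.6 kcal/mol barrier in electronic energy above the separated molecules at ωB97X-D/def2-SVP//B3LYP-D3(BJ)/def2-SVP in the gas phase.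

Now the far end of the step, the ring product against the two starting molecules. The geometry's own level gives a reaction energy of -24.3 kcal/mol in electronic energy between the separate, relaxed molecules of the two sides at B3LYP-D3(BJ)/def2-SVP in the gas phase. The first set of single points gives a reaction energy of -31.2 kcal/mol in electronic energy between the separate, relaxed molecules of the two sides at M06-2X/6-31G(d)//B3LYP-D3(BJ)/def2-SVP in the gas phase. The second gives a reaction energy of -30.7 kcal/mol in electronic energy between the separate, relaxed molecules of the two sides at ωB97X-D/def2-SVP//B3LYP-D3(BJ)/def2-SVP in the gas phase.

Back to the barrier, level by level, in the same order. With B3LYP-D3(BJ)/def2-SVP as the reference, M06-2X/6-31G(d)//B3LYP-D3(BJ)/def2-SVP gives a barrier, counted from the separated molecules, that is 1.9 kcal/mol higher, in electronic energy in the gas phase. With B3LYP-D3(BJ)/def2-SVP as the reference, ωB97X-D/def2-SVP//B3LYP-D3(BJ)/def2-SVP gives a barrier, counted from the separated molecules, that is 3.3 kcal/mol higher, in electronic energy in the gas phase.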